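Two groups sit on the reacting atoms of the reaction as drawn, `C[C:2](=[CH2:3])[CH2:8][O:5][S@@:6](=O)c1cc(F)cc(F)c1>>C[C:2]([CH2:3][S:6](=O)(c1cc(F)cc(F)c1)=[O:5])=[CH2:8]`: a methyl group on C2 and, on S6, a phenyl ring with a fluorine atom at each of its two meta positions. The step drawn here, read from left to right, is a [2,3] rearrangement of an allyl sulfinate to an allyl sulfone. In the allyl sulfinate, C2 joins two methylene carbons: a double bond links it to the terminal carbon C3, and a single bond links it to C8, which carries O5. A single bond joins O5 to S6, and S6 bears the aryl ring and one other oxygen through a double bond. The configuration at S6 is specified in the drawing, which makes sulfur a stereocentre of the reactant. Across the step, C3-S6 forms, joining the terminal carbon to sulfur, and C8-O5 breaks. C2-C8 rises to a double bond, C3-C2 drops to a single bond, and O5-S6 rises to a double bond. At the saddle point, the reacting atoms C3, C2, C8, O5 and S6 form a ring of five atoms. New in the allyl sulfone is a sulfur that bears two doubly bonded oxygens, the aryl ring and C3, and that is no stereocentre; C8 is now the terminal methylene. Gas phase, electronic energies, barriers from the reactant at its lowest located minimum; the geometries come from B3LYP-D3(BJ)/def2-SVP. +1.3 kcal/mol: by so much this step's barrier moves from B3LYP-D3(BJ)/def2-SVP, 36.6 kcal/mol, to ωB97M-V/def2-TZVP, 37.9 kcal/mol. In its class 98 steps are computed alike, median move +0.7 kcal/mol; eight of ten moves range from -0.7 kcal/mol to +1.6 kcal/mol: this step lies inside that span. The median move of the class, +0.7 kcal/mol, falls short of the allowance in size, so the allowance weighs more; what carries over to a next step computed alike is the barrier at B3LYP-D3(BJ)/def2-SVP plus the class's median, with an allowance of 1.4 kcal/mol, as an estimate of the barrier at ωB97M-V/def2-TZVP: the sum lay that near in eight of ten or more of the steps counted. 1.3 kcal/mol is this step's miss with nothing added, 0.6 kcal/mol its miss with the median added (36.6 kcal/mol gives 37.3 kcal/mol, against 37.9 kcal/mol at ωB97M-V/def2-TZVP); the second is within the allowance. This step is not among the 98 steps counted.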